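`Fc1ccc([C:5]#[N+:2][S-:7])cc1.CC(C)(C)[C:1]#[CH:9]`

As drawn, a para-fluorophenyl ring sits on C5, a tert-butyl group sits on C1, one hydrogen sits on C9, and S7 stands bare at the end of its chain: `Fc1ccc([C:5]#[N+:2][S-:7])cc1.CC(C)(C)[C:1]#[CH:9]>>CC(C)(C)[c:1]1[s:7][n:2][c:5](-c2ccc(F)cc2)[cH:9]1`. As drawn, from left to right, this step is a 1,3-dipolar cycloaddition of a nitrile sulfide to an alkyne.

Take the nitrile sulfide on its own: `Fc1ccc([C:5]#[N+:2][S-:7])cc1`. Its chain runs C5, N2, S7. C5 is tied to N2 by a triple bond, N2 carries the formal plus charge, and S7 carries the formal minus charge. Apart from N2, the one partner of C5 is a carbon of the aryl ring, and the fluorine stands para to that point of attachment.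

Now the alkyne: `CC(C)(C)[C:1]#[CH:9]`. It is a terminal alkyne, with C1 and C9 sharing the triple bond. C9 has its hydrogen as its only substituent. C1 is attached to the quaternary carbon of the tert-butyl group, which holds three methyl groups.

Match the ends of the two molecules: C5 pairs with C9, and S7 pairs with C1. Two bonds form, C5-C9 and S7-C1. The nitrogen-sulfur bond of the chain is carried over as drawn. C5-N2 and C9-C1, both triple on the left, are ring bonds on the right.

What is new in the product, `CC(C)(C)[c:1]1[s:7][n:2][c:5](-c2ccc(F)cc2)[cH:9]1`, is a five-membered isothiazole ring made of C1, S7, N2, C5 and C9, with the formal charges gone. C1 now bears sulfur and the tert-butyl group, and C5 bears C9 and the aryl ring.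

Barriers from the separated molecules, in electronic energy, in the gas phase, on geometries optimised at B3LYP-D3(BJ)/def2-SVP. This step's barrier reads 6.4 kcal/mol at B3LYP-D3(BJ)/def2-SVP and 9.3 kcal/mol at B3LYP-D3(BJ)/def2-TZVP, a move by +2.9 kcal/mol. Its class, 298 steps computed alike, has a median of +2.4 kcal/mol for that change, with eight of ten from +1.8 kcal/mol to +3.4 kcal/mol: this step lies inside that span. Add the class's median to a barrier at B3LYP-D3(BJ)/def2-SVP: in eight of ten or more of these steps the sum lay within 1.0 kcal/mol of the barrier at B3LYP-D3(BJ)/def2-TZVP; on a next step of the class allow for as much. Tried on this step: 8.8 kcal/mol expected, 9.3 kcal/mol found at B3LYP-D3(BJ)/def2-TZVP: off by 0.5 kcal/mol, inside the allowance.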